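`N#C[C:5]#[N+:8][O-:4].O=C1C=C(Cl)C(=O)[CH:9]=[CH:7]1`

Let me start with the bonds. C5-C9 forms and O4-C7 forms. That joins `N#CC#[N+][O-]` to `O=C1C=CC(=O)C(Cl)=C1` and gives `N#CC1=NO[C@H]2C(=O)C=C(Cl)C(=O)[C@@H]12`. With labels the whole change is `N#C[C:5]#[N+:8][O-:4].O=C1C=C(Cl)C(=O)[CH:9]=[CH:7]1>>N#C[C:5]1=[N:8][O:4][C@H:7]2C(=O)C=C(Cl)C(=O)[C@@H:9]12`.

I read the atoms one by one. C5 carries the cyano group and is triply bonded to N8. N8 bears the formal positive charge, O4 the negative one. C9 and C7 are two ring carbons of the quinone that each hold a hydrogen. The chlorine stands on the other double bond of that ring, which stays as it is drawn. C5-N8 drops to a double bond. C9-C7 drops to a single bond. At the saddle point the reacting atoms form a ring of five atoms: C5, N8, O4, C7, C9. The product keeps that ring, fused to the six-membered one along the bond between C7 and C9.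

Now the questions. How high is the barrier? And which number do I mean when I say that word? One saddle point can carry several. I fix a convention before I quote anything: the level is ωB97M-V/def2-TZVP//B3LYP-D3(BJ)/def2-SVP in the gas phase and the energies are given in electronic energy, unless something else is named; a barrier is counted from the separated molecules.

I begin with the bare value. The computed saddle point stands for a 13.0 kcal/mol barrier in electronic energy above the separated molecules at ωB97M-V/def2-TZVP//B3LYP-D3(BJ)/def2-SVP in the gas phase.

I take the ladder one rung at a time. On the opening rung, going from electronic energy to electronic energy with zero-point energy at B3LYP-D3(BJ)/def2-SVP in the gas phase moves the barrier, counted from the separated molecules, by 0.0 kcal/mol, which counts as about the same.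

I pause for a definition. The enthalpy of activation is the difference in heat content between the saddle point and the starting molecules, thermal energy of motion included. In the calculation, going from electronic energy to enthalpy at B3LYP-D3(BJ)/def2-SVP in the gas phase moves the barrier, counted from the separated molecules, by 0.4 kcal/mol, which counts as about the same. I note the value itself as a 12.5 kcal/mol barrier in enthalpy above the separated molecules at ωB97M-V/def2-TZVP//B3LYP-D3(BJ)/def2-SVP in the gas phase.

Another rung. What happens to the number there? For this step, going from electronic energy to free energy (harmonic, 1 atm) at B3LYP-D3(BJ)/def2-SVP in the gas phase raises the barrier, counted from the separated molecules, by 11.1 kcal/mol. I write it down as a 24.1 kcal/mol barrier in free energy (harmonic, 1 atm) above the separated molecules at ωB97M-V/def2-TZVP//B3LYP-D3(BJ)/def2-SVP in the gas phase.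

The low modes come next. How are they handled, and what does the handling do? With the other treatment I get a 24.9 kcal/mol barrier in free energy (low modes after Grimme, 1 atm) above the separated molecules at ωB97M-V/def2-TZVP//B3LYP-D3(BJ)/def2-SVP in the gas phase.

The standard state is the remaining choice. I go back to the earlier treatment for a moment and change only the state, which yields a 22.2 kcal/mol barrier in free energy (harmonic, 1 M) above the separated molecules at ωB97M-V/def2-TZVP//B3LYP-D3(BJ)/def2-SVP in the gas phase.

Finally I take both changes at once. The same saddle point then carries a 23.0 kcal/mol barrier in free energy (low modes after Grimme, 1 M) above the separated molecules at ωB97M-V/def2-TZVP//B3LYP-D3(BJ)/def2-SVP in the gas phase.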